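What happens to the atoms in `C[C:8](C)=[CH:3][CH2:2][S@:9](C)=[O:5]>>C[C:8](C)([CH:3]=[CH2:2])[O:5][S:9]C`?

C8-O5 has to be made and C2-S9 has to be broken. The step drawn here, read from left to right, is a [2,3]-sigmatropic rearrangement of an allylic sulfoxide or selenoxide (the Mislow-Evans type). On the left stands `C[C:8](C)=[CH:3][CH2:2][S@:9](C)=[O:5]`, an allylic sulfoxide: S9 is a stereocentre as drawn and carries a methyl group, O5 and the methylene carbon C2. C2 is bonded to C3, and C3 is joined by a double bond to C8, which bears two methyl groups. On the right stands `[CH2:2]=[CH:3][C:8](C)(C)[O:5][S:9]C`, an open-chain sulfenate ester with no stereocentre drawn. In it O5 bridges S9 and C8. C8 holds its two methyl groups, O5 and C3, and C3 ends in the methylene carbon C2. C3-C2 rises to a double bond, C8-C3 drops to a single bond and S9-O5 drops to a single bond.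

The energies are electronic, in the gas phase; one set of geometries, optimised at B3LYP-D3(BJ)/def2-SVP, serves both levels; each reaction energy is taken between the reactant and the product, each at its lowest located minimum. This step's reaction energy reads -8.0 kcal/mol at B3LYP-D3(BJ)/def2-SVP and 4.5 kcal/mol at B3LYP-D3(BJ)/def2-TZVP, a shift of +12.5 kcal/mol; the two levels give the reaction energy opposite signs. In this class, with 139 steps counted, the shift has a median of +11.6 kcal/mol, eight of ten from +6.5 kcal/mol to +13.0 kcal/mol; among those counted, this step lies inside that span. For a further step of this class, its reaction energy at B3LYP-D3(BJ)/def2-SVP plus 11.6 kcal/mol stands for the one at B3LYP-D3(BJ)/def2-TZVP, with a margin of 5.1 kcal/mol, as far as that span reaches from the median; the margin is on the shift between the two levels alone, not on how accurate either level is. Applied to this step, the rule turns -8.0 kcal/mol into 3.6 kcal/mol (plus 11.6 kcal/mol); the value computed at B3LYP-D3(BJ)/def2-TZVP is 4.5 kcal/mol, 0.9 kcal/mol away, inside the margin.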